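At the reactant end of the path the two molecules are still separate structures, each with every bond as drawn. The step reads `F[C:2](=[CH2:7])[CH:9]=[O:3].C1C[CH:5]=[CH:8]O1>>F[C:2]1=[CH:9][O:3][C@@H:8]2OCC[C@@H:5]2[CH2:7]1`. As drawn, from left to right, this step is a hetero-Diels-Alder reaction of a heterodiene with an alkene. The heterodiene is `F[C:2](=[CH2:7])[CH:9]=[O:3]`, an unsaturated aldehyde whose four-atom chain runs O3, C9, C2, C7: the carbon-oxygen double bond C9-O3, the single bond C2-C9 and the carbon-carbon double bond C7-C2. Each chain atom can be read off in turn. O3 is the carbonyl oxygen and carries no further group. C9 bears the aldehyde hydrogen. C2 bears the fluorine atom, directly on a reacting atom of the chain. C7 is a methylene end with two hydrogens. The alkene is `C1C[CH:5]=[CH:8]O1`, a dihydrofuran: a five-membered ring with one oxygen atom and the double bond C5-C8 inside the ring. C8 bears one hydrogen and is bonded directly to the ring oxygen, which makes this partner a cyclic enol ether. C5 bears one hydrogen and is bonded to a ring methylene group.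

Two bonds form between the partners. C7-C5 forms between the methylene end of the heterodiene and the alkene carbon joined to the ring methylene group. O3-C8 forms between the carbonyl oxygen and the alkene carbon joined to the ring oxygen. No bond breaks in this step; the other four changes are changes of order. C5-C8 drops to a single bond. C7-C2 drops to a single bond, C9-O3 drops to a single bond, and C2-C9 rises to a double bond. The product is `F[C:2]1=[CH:9][O:3][C@@H:8]2OCC[C@@H:5]2[CH2:7]1`, a bicyclic structure. Its new six-membered ring runs C2, C9, O3, C8, C5, C7 and shares the C5-C8 bond with the five-membered ring of the former alkene. C8 now carries two oxygen atoms, O3 and the ring oxygen, and is an acetal carbon. C5 and C8 are both drawn as stereocentres. The fluorine atom remains on C2, now a carbon of the double bond C2-C9, and C9 keeps its hydrogen and is bonded to O3. At the saddle point the reacting atoms form a ring of six atoms, and the shape is endo.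

A bond's progress is the share made of its change in Wiberg bond order from end to end of the path; the energies, electronic, in the gas phase, at B3LYP-D3(BJ)/def2-SVP, count from the complex of the two partners. This step's barrier is 19.2 kcal/mol and its reaction energy -25.6 kcal/mol. The saddle point has C7-C5 at 1.94 Å (bond order 0.53) and O3-C8 at 2.46 Å (bond order 0.17). At the saddle point the two forming bonds have come 36% of their way on the mean; its class, 165 steps computed alike, has a median of 35%, with eight of ten from 28% to 42%: this step lies inside that span. Of these steps the half with a reaction energy of -29.0 kcal/mol or under has its saddle points at a median of 30%, the other half at 39%: in this class the bonds have come less far at the saddle points of the more downhill steps; this step is of the less downhill half. Beside two other classes computed alike, from the most downhill on, each with its median reaction energy and the median of how far the bonds have come at its saddle points: a 1,3-dipolar cycloaddition of a nitrile sulfide to an alkyne, 205 steps: -75.4 kcal/mol, 18%; this step's class, 165 steps: -29.0 kcal/mol, 35%; a [2+2] cycloreversion of a beta-lactone to a ketene and a carbonyl compound, 143 steps: +25.4 kcal/mol, 62%. Over the steps of this step's class the bond in C7-C5's place is the further along at the saddle point in 63 of every 100, the one in O3-C8's place in 0; in 37 the two are level or no call can be made; in this step C7-C5 is the further along. Eight of ten or more of the steps of this step's class keep within 7 points of its median; allow for as much on a next step of the class; less far the more downhill that next step is.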